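`COC(=O)[C:8](C)=[N+:4]=[N-:5].[CH2:2]=[CH2:1]>>COC(=O)[C@:8]1(C)[N:4]=[N:5][CH2:1][CH2:2]1`

`C[C:8](c1ccccc1)=[N+:4]=[N-:5].[CH2:2]=[CH2:1]>>C[C@:8]1(c2ccccc2)[N:4]=[N:5][CH2:1][CH2:2]1`

The two reactions drawn here belong to one class: read from left to right, each is a 1,3-dipolar cycloaddition of a diazo compound to an alkene.

Start with what both reactions share. The alkene partner is plain ethylene, two methylene carbons C1 and C2 joined by a double bond, with nothing else attached to either one. The other partner carries the same diazo unit in each case: carbon C8 double-bonded to N4, and N4 double-bonded to the end nitrogen N5, with a plus charge on N4 and a minus charge on N5. A methyl group sits on C8 in both. Two bonds form in each reaction: C8-C2 and N5-C1. C8-N4 drops to a single bond and C2-C1 drops to a single bond; no bond breaks as drawn. The one group that changes sits on C8 itself, an atom that gains a bond. In the methoxycarbonyl member it is a methyl ester, attached to C8 through its carbonyl carbon; in the phenyl member it is a benzene ring, attached to C8 through a ring carbon. Each product is a neutral five-membered ring of C8, N4, N5, C1 and C2, with N4 and N5 joined by a double bond. C8 ends up bonded to N4, C2, the methyl group and the changed group.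

One set of geometries, from B3LYP-D3(BJ)/def2-SVP, serves both kinds of energy, and the harmonic frequencies come from there too; the numbers compared are barriers at B3LYP-D3(BJ)/def2-SVP in the gas phase; for either member a barrier is the height above the separated molecules; two barriers that lie 1.0 kcal/mol or less apart count as too close to call; for the free energies every molecule counts as an ideal gas at 1 atm and 298.15 K; at the saddle point the two molecules move as one: of two molecules' translation and rotation only one molecule's is left, and the free energy counts that loss where the electronic energy does not.

The barriers in electronic energy are 13.1 kcal/mol for the methoxycarbonyl member and 11.3 kcal/mol for the phenyl member; the gap is 1.8 kcal/mol, and the lower barrier is the phenyl member's.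

In free energy the barrier is 26.6 kcal/mol for the methoxycarbonyl member and 24.2 kcal/mol for the phenyl member, a gap of 2.4 kcal/mol with the phenyl member as the lower.

The barriers move by +13.5 kcal/mol for the methoxycarbonyl member and by +12.9 kcal/mol for the phenyl member between electronic energy and free energy; the phenyl member's barrier less the methoxycarbonyl member's makes a gap of -1.8 kcal/mol before the change and of -2.4 kcal/mol after, a move of 0.6 kcal/mol.

For the 124 pairs counted in this class, which 143 reactions make up, 13.7 kcal/mol is the median size of a barrier's move and 0.5 kcal/mol that of a gap's; eight of ten gaps move by 1.0 kcal/mol or less; 103 of the pairs have a gap that is called in electronic energy: in free energy the order is kept in 100 of these, turned round in none and too close to call in 3; the count takes in this pair too.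

For a further pair of this class, the gap in free energy is usually found within 1.0 kcal/mol of the gap in electronic energy; against a gap's 0.5 kcal/mol, a barrier's own median move is 13.7 kcal/mol: twice as much or more; none of these numbers says how accurate the harmonic treatment is.

This pair's gap moves by 0.6 kcal/mol, within the allowance of 1.0 kcal/mol; the order of the two holds, with the phenyl member the lower in electronic energy as in free energy.

How often such an estimate holds was counted on some computed cases of the class; for further cases it may hold less often.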